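The methoxy member: `FC(F)(F)c1cccc(-[c:6]2[n:2][n:4][cH:10][n:5][n:1]2)c1.CO[C:11]#[CH:9]>>CO[C:11]1=[CH:9][C@:6]2(c3cccc(C(F)(F)F)c3)[N:2]=[N:4][C@H:10]1[N:5]=[N:1]2`. The methyl member: `FC(F)(F)c1cccc(-[c:6]2[n:2][n:4][cH:10][n:5][n:1]2)c1.C[C:11]#[CH:9]>>C[C:11]1=[CH:9][C@:6]2(c3cccc(C(F)(F)F)c3)[N:2]=[N:4][C@H:10]1[N:5]=[N:1]2`.

The pair shown is made of two reactions of a single class: each time, from left to right as drawn, a Diels-Alder reaction of an azine with an alkyne.

Both the methoxy member and the methyl member have the same azine on the left-hand side: a six-membered ring of the atoms C6, N2, N4, C10, N5 and N1, with hydrogen on C10 and, on C6, a phenyl ring bearing a trifluoromethyl group. Its partner on that side is an alkyne with the triple bond C9-C11 and hydrogen on C9. The right-hand side of each reaction is one molecule that holds all the atoms of the two on the left. It has two bonds that the left-hand side lacks: C6-C9 and C10-C11. No link between two atoms of the left-hand side is gone. C9-C11 is a double bond on the right-hand side. In the former azine ring, C6-N1, C6-N2, N5-C10 and N4-C10 are single bonds, and N1-N5 and N2-N4 are double bonds. C6 and C10 are now bridgeheads joined by three two-atom bridges: N2-N4, N1-N5 and C9-C11. The one group that is changed stands on C11: a methoxy group, bonded through its oxygen atom, in the methoxy member, and a methyl group in the methyl member. On the left-hand side, this group sits on an alkyne carbon whose bonds change. On the right-hand side, it sits on that same atom, now bonded to C10 and C9.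

Gas phase and electronic energy are common to the four reaction energies; both reaction energies are defined alike: the difference between the separate, relaxed molecules of the two sides, with the left-hand side subtracted; the four numbers rest on the structures optimised at B3LYP-D3(BJ)/def2-SVP; lower means further towards the negative; at 1.0 kcal/mol or less apart, two reaction energies are too close to call. At B3LYP-D3(BJ)/def2-SVP the methoxy member shows a reaction energy of -43.9 kcal/mol, the methyl member one of -35.1 kcal/mol: a difference of 8.8 kcal/mol, and the methoxy member lies lower. The methoxy member has a reaction energy of -40.2 kcal/mol at B3LYP-D3(BJ)/def2-TZVP, the methyl member one of -31.5 kcal/mol; the two differ by 8.7 kcal/mol, with the methoxy member the lower. The difference, the methyl member's reaction energy less the methoxy member's, is what a formal exchange would cost or give: the methyl member's reaction forwards together with the methoxy member's backwards. The step from B3LYP-D3(BJ)/def2-SVP to B3LYP-D3(BJ)/def2-TZVP changes the reaction energy of the methoxy member by +3.7 kcal/mol and that of the methyl member by +3.6 kcal/mol: the difference goes from +8.8 kcal/mol to +8.7 kcal/mol, a change of 0.1 kcal/mol. The count for this class covers 100 pairs built from 84 reactions: 0.6 kcal/mol is the median size of a difference's change, 4.9 kcal/mol that of a reaction energy's shift; in eight pairs out of ten the change is 1.0 kcal/mol or less; ranking is possible at B3LYP-D3(BJ)/def2-SVP for 82 pairs: at B3LYP-D3(BJ)/def2-TZVP the ranking comes out the same in 77, opposite in none, too close to call in 5; this pair was itself counted for the class. For one more pair from the class, the difference at B3LYP-D3(BJ)/def2-SVP is kept as the estimate at B3LYP-D3(BJ)/def2-TZVP, with 1.0 kcal/mol either way covering eight cases out of ten; the ranking is kept in 77 of 82 ranked pairs; single reaction energies are shifted at least twice as much, 4.9 kcal/mol against 0.6 kcal/mol in the median; the counts compare one setting with the other and give no verdict on either level. This pair's own difference changes by 0.1 kcal/mol between the two settings, within the rule's 1.0 kcal/mol; the ranking is the same both times: the methoxy member lies lower at B3LYP-D3(BJ)/def2-SVP and at B3LYP-D3(BJ)/def2-TZVP.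

How often such an estimate holds was counted on some computed cases of the class; for further cases it may hold less often.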